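`CO/[CH:4]=[CH:9]/[CH:8]=[CH2:1].O=C1C=C(Br)C(=O)[CH:3]=[CH:2]1>>CO[C@H:4]1[CH:9]=[CH:8][CH2:1][C@@H:3]2C(=O)C(Br)=CC(=O)[C@H:2]12`

`Br/[CH:4]=[CH:9]/[CH:8]=[CH2:1].O=C1C=C(Br)C(=O)[CH:3]=[CH:2]1>>O=C1C=C(Br)C(=O)[C@H:3]2[CH2:1][CH:8]=[CH:9][C@H:4](Br)[C@@H:2]12`

Read from left to right, both reactions drawn here are of one class: each is a Diels-Alder reaction.

The single change between the two drawings is the group on C4 of the diene: a methoxy group, bonded through its oxygen, in the methoxy member, and a bromine atom in the bromo member. Each diene is a chain of four carbons running C1, C8, C9, C4, with double bonds at C1-C8 and C9-C4 and a single bond at C8-C9; C1 is a methylene end. The dienophile is the same molecule in both members, a bromobenzoquinone: a six-membered ring with two carbonyl groups opposite each other and two carbon-carbon double bonds. One of these double bonds carries a bromine atom; the other, C3-C2, carries hydrogens and is the one that reacts.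

In both members, two bonds form, C1-C3 and C4-C2. No bond breaks outright: C1-C8, C9-C4 and C3-C2 each drop to a single bond, and C8-C9 rises to a double bond. The varied group stands directly on a reacting atom, C4, one end of the new C4-C2 bond. The bromine of the dienophile stands further off, on a ring carbon separated from C3 by a carbonyl carbon.

Each product is a fused bicycle. A new six-membered ring of C1, C8, C9, C4, C2 and C3 shares the C3-C2 bond with the former quinone ring, which keeps its two carbonyl groups and its bromine-bearing double bond. C4 is now a saturated ring carbon next to C2, bearing the methoxy group or the bromine atom.

Two barriers that lie 1.0 kcal/mol or less apart count as too close to call; the numbers compared are electronic energies in the gas phase; both members' barriers are counted from the separated molecules; the energies at both levels rest on the geometries optimised at B3LYP-D3(BJ)/def2-SVP.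

At M06-2X/def2-TZVP the calculation gives 13.8 kcal/mol for the methoxy member and 16.5 kcal/mol for the bromo member; between the two lies a gap of 2.7 kcal/mol, the methoxy member being the lower.

At ωB97M-V/def2-TZVP, the methoxy member has a barrier of 14.5 kcal/mol and the bromo member one of 17.2 kcal/mol, a gap of 2.7 kcal/mol with the methoxy member as the lower.

Between M06-2X/def2-TZVP and ωB97M-V/def2-TZVP the two barriers move by +0.7 kcal/mol (the methoxy member) and +0.7 kcal/mol (the bromo member); the gap, the bromo member's barrier less the methoxy member's, stays at +2.7 kcal/mol: unchanged to the tenth.

Across 3,577 counted pairs of 3,821 reactions in this class, a gap moves by 0.2 kcal/mol in the median where a barrier moves by 0.8 kcal/mol (sizes alone), and by 0.3 kcal/mol or less in eight pairs of ten; among the 1,957 pairs with a called gap at M06-2X/def2-TZVP the order is the same at ωB97M-V/def2-TZVP for 1,832, the other way round for none and too close to call for 125; this pair is among those counted.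

As for a further pair of this class, the gap at ωB97M-V/def2-TZVP is estimated as the gap at M06-2X/def2-TZVP, plus or minus 0.3 kcal/mol in eight cases of ten; a single barrier is another matter: its median move, 0.8 kcal/mol, is at least twice the gap's, 0.2 kcal/mol; the 0.3 kcal/mol comes from the spread of the gaps' moves and says nothing of the error of either level.

Here the gap moves by 0.0 kcal/mol, which is within the allowance of 0.3 kcal/mol; the pair's order holds: the methoxy member has the lower barrier at M06-2X/def2-TZVP and at ωB97M-V/def2-TZVP.

How often such an estimate holds was counted on some computed cases of the class; for further cases it may hold less often.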